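On the reacting atoms of `c1ccc([C:3]#[N+:6][S-:8])cc1.Brc1ccc([CH:2]=[CH2:7])cc1>>Brc1ccc([C@@H:2]2[C:3](c3ccccc3)=[N:6][S:8][CH2:7]2)cc1` sit two ring groups: a phenyl ring on C3 and a bromophenyl ring on C2. C7 is a methylene end. C3 is joined to N6 by a triple bond, and N6 carries a formal positive charge beside the formal negative charge on S8.

As drawn, from left to right, this step is a 1,3-dipolar cycloaddition of a nitrile sulfide to an alkene.

Which bonds change on the way to the product? Two bonds form, C3-C2 and S8-C7. C2-C7 drops to a single bond. C3-N6 is drawn triple on the left and double on the right. The product holds a ring of five atoms: C2, C3, N6, S8 and C7.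

Where do the structures come from? The saddle point and the minima on both sides were optimised at B3LYP-D3(BJ)/def2-SVP, and each other level named below is a single point on those structures. How high is the barrier at each level, what reaction energy stands beside it, and how far does each barrier differ from the one at the optimising level?

Here the level is B3LYP-D3(BJ)/def2-SVP in the gas phase, energies are told in electronic energy and a barrier is measured from the separated molecules, save where something else is named. The calculation places the saddle point at a 2.1 kcal/mol barrier in electronic energy above the separated molecules at B3LYP-D3(BJ)/def2-SVP in the gas phase. The reaction energy that goes with it is a -42.2 kcal/mol reaction energy in electronic energy between the separate, relaxed molecules of the two sides at B3LYP-D3(BJ)/def2-SVP in the gas phase.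

The other levels come in the order of their names: one functional with its two basis sets, a second functional with its two, then a third with one. What does B3LYP-D3(BJ)/6-31G(d) assign to the step? This single point yields a 2.2 kcal/mol barrier in electronic energy above the separated molecules at B3LYP-D3(BJ)/6-31G(d)//B3LYP-D3(BJ)/def2-SVP in the gas phase. Beside it stands a -43.2 kcal/mol reaction energy in electronic energy between the separate, relaxed molecules of the two sides at B3LYP-D3(BJ)/6-31G(d)//B3LYP-D3(BJ)/def2-SVP in the gas phase. Set against B3LYP-D3(BJ)/def2-SVP, B3LYP-D3(BJ)/6-31G(d)//B3LYP-D3(BJ)/def2-SVP moves the barrier, counted from the separated molecules, by 0.1 kcal/mol: the two values count as about the same; both barriers are in electronic energy in the gas phase.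

A second functional comes in with M06-2X/6-31G(d). How high is the saddle point there? The single point delivers a 6.2 kcal/mol barrier in electronic energy above the separated molecules at M06-2X/6-31G(d)//B3LYP-D3(BJ)/def2-SVP in the gas phase. Its companion is a -47.7 kcal/mol reaction energy in electronic energy between the separate, relaxed molecules of the two sides at M06-2X/6-31G(d)//B3LYP-D3(BJ)/def2-SVP in the gas phase. Set against B3LYP-D3(BJ)/def2-SVP, M06-2X/6-31G(d)//B3LYP-D3(BJ)/def2-SVP raises the barrier, counted from the separated molecules, by 4.1 kcal/mol; both barriers are in electronic energy in the gas phase.

The basis set is exchanged in M06-2X/def2-TZVP. What stands there for the two quantities? The step now shows an 8.0 kcal/mol barrier in electronic energy above the separated molecules at M06-2X/def2-TZVP//B3LYP-D3(BJ)/def2-SVP in the gas phase. With it goes a -44.1 kcal/mol reaction energy in electronic energy between the separate, relaxed molecules of the two sides at M06-2X/def2-TZVP//B3LYP-D3(BJ)/def2-SVP in the gas phase. Set against B3LYP-D3(BJ)/def2-SVP, M06-2X/def2-TZVP//B3LYP-D3(BJ)/def2-SVP raises the barrier, counted from the separated molecules, by 5.9 kcal/mol; both barriers are in electronic energy in the gas phase.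

One level remains, ωB97X-D/def2-SVP, which shares its basis set with the optimising level. What does it assign to this saddle point? It assigns a 4.9 kcal/mol barrier in electronic energy above the separated molecules at ωB97X-D/def2-SVP//B3LYP-D3(BJ)/def2-SVP in the gas phase. Alongside stands a -49.9 kcal/mol reaction energy in electronic energy between the separate, relaxed molecules of the two sides at ωB97X-D/def2-SVP//B3LYP-D3(BJ)/def2-SVP in the gas phase. Set against B3LYP-D3(BJ)/def2-SVP, ωB97X-D/def2-SVP//B3LYP-D3(BJ)/def2-SVP raises the barrier, counted from the separated molecules, by 2.8 kcal/mol; both barriers are in electronic energy in the gas phase.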